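The question: for `C[N-:7][N+:1]#[C:4]c1ccc(Cl)cc1.COC(=O)[C:6]#[N:8]>>COC(=O)[c:6]1[n:7](C)[n:1][c:4](-c2ccc(Cl)cc2)[n:8]1`, which bonds change, what does the transition state look like, and how high is the barrier? Two bonds have to form, C4-N8 and N7-C6. C4-N1 and N8-C6 are drawn as triple bonds on the left and stand as ring bonds on the right. As drawn, from left to right, this step is a 1,3-dipolar cycloaddition of a nitrile imine to a cyano group. Partner A is `C[N-:7][N+:1]#[C:4]c1ccc(Cl)cc1`, which bears N1, C4 and N7, and partner B is `COC(=O)[C:6]#[N:8]`, which bears C6 and N8. In partner A, N7 bears the methyl group and a formal negative charge, N1 bears a formal positive charge, and C4 bears the chlorophenyl ring. In partner B, C6 bears the ester group. The product is a five-membered ring that keeps all three of these groups.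

How long are the new bonds at the transition state? The optimised saddle point has 2.18 Å for C4-N8 and 2.24 Å for N7-C6 at the transition state. The ring of the product has C4-N8 at 1.36 Å at the product end of the path and N7-C6 at 1.37 Å. For the progress of each bond, the charges are IAO charges and the bond orders are of Wiberg's kind, in the IAO basis, at B3LYP-D3(BJ)/def2-SVP. Which of the two has come further? C4-N8 stands at 19% of its change in bond order at the transition state, and N7-C6 stands at 17% of its change in bond order. At the transition state, C4-N8 and N7-C6 are about equally far along. Do the two bonds form in one motion, or does the path pause between them? Along the path C4-N8 and N7-C6 change together, and the path runs in one stage. Where between the two ends does the saddle point lie? The transition state is early.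

Which partner supplies electrons to the new bonds? Partner A has given up 0.15 e of charge at the transition state, and partner B has taken up 0.15 e of charge at the transition state. The frontier orbitals point the same way: the gap from the HOMO of partner A to the LUMO of partner B at B3LYP-D3(BJ)/def2-SVP, 3.9 eV, is smaller than the gap from the HOMO of partner B to the LUMO of partner A at B3LYP-D3(BJ)/def2-SVP, 7.2 eV.

Now the energies. Here, unless something else is named, an energy here is an electronic energy at ωB97M-V/def2-TZVP on geometries from B3LYP-D3(BJ)/def2-SVP in the gas phase and a barrier is counted from the separated molecules. What does it cost to bend each partner into its shape at the saddle point? In the calculation, the electronic distortion energy of partner B at B3LYP-D3(BJ)/def2-SVP in the gas phase, 3.2 kcal/mol, is smaller than that of partner A, 13.3 kcal/mol. Against that cost stands an electronic interaction energy of -19.2 kcal/mol between the two distorted partners at the transition state at B3LYP-D3(BJ)/def2-SVP in the gas phase.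

How high is the barrier? The calculation gives a 1.5 kcal/mol barrier at ωB97M-V/def2-TZVP//B3LYP-D3(BJ)/def2-SVP in the gas phase, in electronic energy, above the separated molecules. The second zero of the path, the complex, gives a 9.7 kcal/mol barrier at ωB97M-V/def2-TZVP//B3LYP-D3(BJ)/def2-SVP in the gas phase, in electronic energy, above the complex of the two partners. Where does the step end? The computed result is a -97.1 kcal/mol reaction energy at ωB97M-V/def2-TZVP//B3LYP-D3(BJ)/def2-SVP in the gas phase, in electronic energy, between the separate, relaxed molecules of the two sides.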